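`COC[C@:1]1(c2ccccc2)[CH2:3][C:8](=O)[O:2]1`

A phenyl ring and a methoxymethyl group sit on C1 of the reactant `COC[C@:1]1(c2ccccc2)[CH2:3][C:8](=O)[O:2]1`, and the lactone's carbonyl group sits at C8. The reaction as drawn takes it to `COC[C:1](c1ccccc1)=[O:2]` and `O=[C:8]=[CH2:3]`. The step drawn here, read from left to right, is a [2+2] cycloreversion of a beta-lactone to a ketene and a carbonyl compound. The reactant is one molecule built on a four-membered ring of three carbons and one oxygen. C1 carries four different groups and is drawn with a defined configuration. C3 is a methylene group, with only hydrogens beyond its ring bonds. C3-C1 breaks and O2-C8 breaks. These two ring bonds lie opposite each other, and with them the ring is gone. The product side holds two separate molecules. One is a ketone, with C1 as its carbonyl carbon and O2 as its carbonyl oxygen. The other is ketene, with C3 as its methylene end and C8 as its central carbon. C1-O2 rises to a double bond, and C3-C8 rises to a double bond. These double bonds are what is new on the product side; no two atoms that stand apart in the reactant become bonded. The ketone has no stereocentre at C1, and the configuration drawn in the reactant is lost. The class is one in which one molecule becomes two; geometries, harmonic frequencies and energies are all computed at B3LYP-D3(BJ)/def2-SVP in the gas phase; both reaction energies are taken between the separate, relaxed molecules of the two sides, the reactant side's energy being taken off the product side's. For this step the calculation gives a reaction energy of 28.1 kcal/mol in electronic energy and of 23.4 kcal/mol with zero-point energy: its correction is -4.7 kcal/mol. Every vibration keeps some energy even at absolute zero, its zero-point energy; where one molecule splits, some of its vibrations turn into translation and rotation of the two parts, which takes from the product side's zero-point energy. Leaving the class aside and counting all 8,144 computed steps in which one molecule becomes two, none larger than 24 non-hydrogen atoms, -3.8 kcal/mol is the median correction, and from -5.0 kcal/mol to -2.4 kcal/mol lie four in five; so a step of no known class is estimated by its electronic reaction energy less 3.8 kcal/mol, with 1.4 kcal/mol as the margin. Narrowed to this class (167 counted steps) the median correction is -5.1 kcal/mol and four in five fall between -5.8 kcal/mol and -4.6 kcal/mol; this step lies inside that range. To estimate the reaction energy with zero-point energy of a further step of this class, take 5.1 kcal/mol off its electronic reaction energy and allow 0.7 kcal/mol, as far as that range reaches from the median; neither margin says how accurate a reaction energy is at this level: each measures the spread of the correction. This step by the coarser rule: 24.3 kcal/mol, against 23.4 kcal/mol from the calculation, a gap of 0.9 kcal/mol, inside that rule's margin of 1.4 kcal/mol. With the class's median instead, 28.1 kcal/mol less 5.1 kcal/mol makes 23.0 kcal/mol, 0.4 kcal/mol away from the computed 23.4 kcal/mol, inside the class's margin of 0.7 kcal/mol; on this step the class's rule is the closer of the two.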